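Groups on the reacting atoms, read off the drawing: `FC(F)(F)c1ccc([C:2](=[O:3])[N-:4][N+:6]#[C:7]c2ccccc2)cc1>>FC(F)(F)c1ccc(-[c:2]2[o:3][c:7](-c3ccccc3)[n:6][n:4]2)cc1`. The step drawn here, read from left to right, is a ring closure of an N-acyl nitrile imine to a 1,3,4-oxadiazole.

In the reactant C2 is a carbonyl carbon: it has a double bond to O3, a single bond to N4, and a phenyl ring that carries a trifluoromethyl group para to C2. N4 bears the formal negative charge and has no hydrogen. Its other neighbour is N6, which bears the formal positive charge and has a triple bond to C7. C7 carries an unsubstituted phenyl ring and has no further substituent. The molecule as a whole is neutral. The open chain runs O3, C2, N4, N6, C7, with O3 at one end and C7 at the other. One bond forms, C7-O3, joining those two ends, and no bond breaks. In the drawn product O3 has two carbon neighbours, C2 and C7. C2-O3 drops to a single bond. N4-C2 rises to a double bond. C7-N6 drops from a triple to a double bond, taking the Kekulé form of the ring. The product has no formal charges on N4 or N6. Its ring has five members: one oxygen, two nitrogens and two carbons, with the two nitrogens adjacent.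

As its zero a barrier has the reactant at its lowest located minimum; the level is B3LYP-D3(BJ)/def2-SVP throughout, and the kind of energy is electronic; the structures are the gas-phase ones throughout, and a solvent model is laid on them in single-point calculations. This step's barrier stands at 6.7 kcal/mol in the gas phase and at 8.3 kcal/mol in a conductor-like polarizable continuum model of acetonitrile: a change of +1.6 kcal/mol. Across the 134 steps counted in this class, the median shift of the barrier is +1.5 kcal/mol; eight of ten lie between +0.6 kcal/mol and +1.9 kcal/mol; this step, itself counted, lies within that span. When a further step of the class is taken up, its barrier in the gas phase plus 1.5 kcal/mol stands for the one in the conductor-like model of acetonitrile, in most cases within 0.9 kcal/mol, the span's greatest distance from the median; the margin tells how well the one medium's barrier can stand in for the other's, nothing on the continuum model's accuracy; at 0.9 kcal/mol the margin is over half of the median's 1.5 kcal/mol: the rule says which way the barrier shifts rather than how far. On the present step 6.7 kcal/mol plus 1.5 kcal/mol comes out at 8.2 kcal/mol; the calculation in the conductor-like model of acetonitrile gives 8.3 kcal/mol, a distance of 0.1 kcal/mol, inside the margin; had nothing been added, 1.6 kcal/mol would lie between the two.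

How often such an estimate holds was counted on some computed cases of the class; for further cases it may hold less often.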